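`C=C[C:6]#[N+:9][O-:1].C[C:5](c1ncco1)=[O:2]`

C6-O2 and O1-C5 are the two bonds to make in `C=C[C:6]#[N+:9][O-:1].C[C:5](c1ncco1)=[O:2]>>C=C[C:6]1=[N:9][O:1][C@@:5](C)(c2ncco2)[O:2]1`.

As drawn, from left to right, this step is a 1,3-dipolar cycloaddition of a nitrile oxide to a carbonyl group.

Reading this as a synthetic chemist, I start with the two partners. The nitrile oxide `C=C[C:6]#[N+:9][O-:1]` has C6 triple-bonded to N9, with a vinyl group on C6. N9 carries a formal plus charge, and O1, bonded to N9, carries a formal minus charge. The ketone `C[C:5](=[O:2])c1ncco1` has its carbonyl group at C5 and O2. C5 also carries a methyl group and an oxazole ring, joined through the ring carbon that stands between that ring's nitrogen and oxygen.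

C6-O2 joins the nitrile carbon to the carbonyl oxygen, and O1-C5 joins the oxide oxygen to the carbonyl carbon. O2-C5 drops to a single bond, and C6-N9 drops to a double bond. The formal charges on N9 and O1 are gone in the product `C=C[C:6]1=[N:9][O:1][C@@:5](C)(c2ncco2)[O:2]1`, which has a five-membered ring of C6, N9, O1, C5 and O2. In that product C5 bears O1, O2, the methyl group and the oxazole ring, and the drawing gives it a defined configuration.

All barriers rest on electronic energies from B3LYP-D3(BJ)/def2-SVP; the structures are the gas-phase ones throughout, and a solvent model is laid on them in single-point calculations; each barrier stands above the separated molecules.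

For this step a barrier of 8.1 kcal/mol in the gas phase stands beside one of 9.8 kcal/mol in a conductor-like polarizable continuum model of toluene: a change of +1.7 kcal/mol.

In the class as counted, 72 steps, the same change of medium shifts the barrier by +1.5 kcal/mol in the median, and by +1.2 kcal/mol to +1.9 kcal/mol in eight of ten; this step is one of the counted; it lies within that span.

For a further step that belongs to this class, add 1.5 kcal/mol to the value in the gas phase, and the result estimates that step's barrier in the conductor-like model of toluene; that estimate has a margin of 0.4 kcal/mol, the span's greatest distance from the median; the margin is as wide as the shift scatters in the class and says nothing of a model's accuracy.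

This step's barrier by the rule is 8.1 kcal/mol plus 1.5 kcal/mol, which is 9.6 kcal/mol; computed in the conductor-like model of toluene, the barrier is 9.8 kcal/mol, and that leaves 0.2 kcal/mol, inside the margin; had nothing been added, 1.7 kcal/mol would lie between the two.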